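Take the structures as drawn: `[CH2:3]=[CH:8][C@H:7](c1c(F)c(F)c(F)c(F)c1F)[N+:9](C)(C)[O-:1]` and `[CH2:3]=[CH:8][C@H:7](c1ccccc1Cl)[N+:9](C)(C)[O-:1]`. In each, the oxide oxygen O1 sits on N9, which carries two methyl groups and is bonded to C7. C7 also carries an aryl ring and a vinyl group, with C8 joined to the terminal C3. That ring is the one change: pentafluorophenyl in one member, 2-chlorophenyl in the other. The products show which bonds must change. C3-O1 forms, C7-N9 breaks, C3-C8 drops to a single bond and C8-C7 rises to a double bond. The varied group stands directly on C7, an atom that loses its bond to N9.

What should that group do to the barrier? From the structures alone one would expect the breaking of C7-N9 to be the key event. The forecaster reasoned that the allyl fragment would carry partial positive character as that bond gave way. It reasoned that a group pushing electron density into the allyl unit should ease the cleavage, and that a strongly withdrawing one should resist it. The 2-chlorophenyl ring was thought to delocalize positive character at C7. The forecaster judged that the pentafluorophenyl ring would give an electron-deficient C7 little help. The forecaster expected the 2-chlorophenyl member to have the lower barrier, and it guessed a size for the gap.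

What follows is electronic energy at ωB97M-V/def2-TZVP on geometries from B3LYP-D3(BJ)/def2-SVP in the gas phase wherever nothing else is named, with each barrier counted from the reactant at its lowest located minimum. The blind forecast that the 2-chlorophenyl member would have the lower barrier does not hold: the barrier in electronic energy above the reactant at its lowest located minimum at ωB97M-V/def2-TZVP//B3LYP-D3(BJ)/def2-SVP in the gas phase for the pentafluorophenyl member, 12.2 kcal/mol, is lower than that for the 2-chlorophenyl member, 15.9 kcal/mol. On the size of the gap, the blind forecast of 2.0 kcal/mol for the gap by which the 2-chlorophenyl member would lie below the other, both barriers taken in electronic energy above the reactant at its lowest located minimum at ωB97M-V/def2-TZVP//B3LYP-D3(BJ)/def2-SVP in the gas phase, came out 5.7 kcal/mol too large. What has to be known next is the plain difference between the two barriers. The barrier in electronic energy above the reactant at its lowest located minimum at ωB97M-V/def2-TZVP//B3LYP-D3(BJ)/def2-SVP in the gas phase of the 2-chlorophenyl member lies 3.7 kcal/mol above that of the pentafluorophenyl member.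

A barrier says nothing about the bonds themselves. How far has each one come at the transition state? Charges are IAO charges and bond orders are Wiberg bond orders in the IAO basis, at B3LYP-D3(BJ)/def2-SVP. The group stands on C7. The bond to ask about is C7-N9, set against C3-O1. At the transition state of the pentafluorophenyl member, C3-O1 is less advanced than C7-N9. C7-N9 is further along than C3-O1 at the transition state of the 2-chlorophenyl member. And where on the path does each member stand? The transition state is early in both members. What of the shares of bond change and the charges on the reacting atoms? The two members are about the same in the share of its change in bond order that C3-O1 has made, the share of its change in bond order that C7-N9 has made, the charge on C3, the charge on C7, the charge on N9 and the charge on O1, all at the transition state.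

Where does the step end? The reaction energy in electronic energy between the separate, relaxed molecules of the two sides at ωB97M-V/def2-TZVP//B3LYP-D3(BJ)/def2-SVP in the gas phase for the 2-chlorophenyl member, -13.3 kcal/mol, is higher than that for the pentafluorophenyl member, -17.4 kcal/mol. Last, how far does the difference hang on the level of theory? The barrier in electronic energy above the reactant at its lowest located minimum at B3LYP-D3(BJ)/def2-SVP in the gas phase for the 2-chlorophenyl member, 7.0 kcal/mol, is higher than that for the pentafluorophenyl member, 3.1 kcal/mol.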